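Student: What number do people mean when they quote the barrier for this azide adding to the enamide?

Start with the drawn structures, `C[Si](C)(C)[N:6]=[N+:4]=[N-:2]` and `CC(=O)N[CH:8]=[CH2:3]`. In the azide, N6 bears the trimethylsilyl group, N4 is the central nitrogen with the formal positive charge, and N2 is the free end with the formal negative charge. In the alkene, C8 bears the acetamido nitrogen and C3 is the unsubstituted methylene end. N6-C3 forms and N2-C8 forms, so a ring closes, and the product is `CC(=O)N[C@H:8]1[N:2]=[N:4][N:6]([Si](C)(C)C)[CH2:3]1`. At the transition state the reacting atoms make a ring of five atoms.

From the structures alone, the forecaster reasoned that the acetamido group would push electron density toward C3, and it mistook the silyl-bearing N6 for the electrophilic end, which in an azide is the free end, here N2. It reasoned that bending the azide and deforming the alkene should cost energy, so that the barrier would be moderate, and it expected the pairing of donor alkene with acceptor azide to ease it. For the reaction energy, the forecaster argued that the new single bonds should outweigh the pi bonding given up, and that the closing of the ring would take back a part of that gain.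

Now an energy needs a convention: the level is ωB97M-V/def2-TZVP//B3LYP-D3(BJ)/def2-SVP in the gas phase and the energies are given in electronic energy, unless something else is named; a barrier is counted from the separated molecules. For the height of the saddle point, the blind forecast of 19.0 kcal/mol for the barrier in electronic energy above the separated molecules at ωB97M-V/def2-TZVP//B3LYP-D3(BJ)/def2-SVP in the gas phase was 4.8 kcal/mol too low. Across the whole step, the blind forecast of -30.0 kcal/mol for the reaction energy in electronic energy between the separate, relaxed molecules of the two sides at ωB97M-V/def2-TZVP//B3LYP-D3(BJ)/def2-SVP in the gas phase was 7.6 kcal/mol too low.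

The same saddle point also carries other values, one for each method applied to the fixed geometries: with the saddle point and the minima on both sides kept as optimised at B3LYP-D3(BJ)/def2-SVP, the barrier in electronic energy above the separated molecules in the gas phase comes to 17.3 kcal/mol at B3LYP-D3(BJ)/def2-SVP, 22.6 kcal/mol at B3LYP-D3(BJ)/def2-TZVP, 26.3 kcal/mol at M06-2X/def2-TZVP and 23.8 kcal/mol at ωB97M-V/def2-TZVP. Take the change of basis set alone: set against B3LYP-D3(BJ)/def2-SVP, B3LYP-D3(BJ)/def2-TZVP//B3LYP-D3(BJ)/def2-SVP raises the barrier, counted from the separated molecules, by 5.3 kcal/mol, both in electronic energy in the gas phase. With the other functional, set against B3LYP-D3(BJ)/def2-SVP, M06-2X/def2-TZVP//B3LYP-D3(BJ)/def2-SVP raises the barrier, counted from the separated molecules, by 9.0 kcal/mol, both in electronic energy in the gas phase.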